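Taking `O=[C:9]1[C@H:5]2[CH:2]=[C:3](C(F)(F)F)[C@@H:10]([O:8]1)[C:1](c1ccco1)=[CH:7]2>>O=[C:9]=[O:8].FC(F)(F)[c:3]1[cH:2][cH:5][cH:7][c:1](-c2ccco2)[cH:10]1`, with C5-C9 and C10-O8 as the bonds to break and none to make, how far does this step's barrier depend on the kind of calculation, and what should I allow for on a next step of its class?

As drawn, from left to right, this step is a retro-Diels-Alder loss of carbon dioxide from the bicyclic adduct of a 2-pyrone and an alkyne.

Start with those two bonds, C5-C9 and C10-O8: they are the two links that tie a cyclic ester bridge to the rest of the reactant. The reactant is a bicycle with two bridgehead carbons, C5 and C10, each bearing one hydrogen. Three bridges of two atoms each run between these bridgeheads. One bridge is the double bond C2-C3, where C2 bears a hydrogen and is bonded to C5, while C3 bears the trifluoromethyl group and is bonded to C10. The second is the double bond C7-C1, where C7 bears a hydrogen and is bonded to C5, while C1 bears a furan ring, joined through the carbon next to the furan oxygen, and is bonded to C10. The third bridge is C9 and O8, with C9 also carrying the carbonyl oxygen. That bridge leaves as carbon dioxide, and O8-C9 rises to a double bond. New in the other product is a benzene ring made of C1, C7, C5, C2, C3 and C10, in which C10 bears its hydrogen between the carbon with the furan ring and the carbon with the trifluoromethyl group.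

Gas phase, electronic energies, barriers from the reactant at its lowest located minimum; the geometries come from B3LYP-D3(BJ)/def2-SVP. At B3LYP-D3(BJ)/def2-SVP this step's barrier is 16.4 kcal/mol, at B3LYP-D3(BJ)/def2-TZVP 14.5 kcal/mol: a move by -1.9 kcal/mol. In its class, 357 steps computed alike, the same change comes to -1.6 kcal/mol in the median and to between -2.0 kcal/mol and -1.3 kcal/mol in eight of ten: this step lies inside that span. For a next step of this class computed alike, add the class's median to its barrier at B3LYP-D3(BJ)/def2-SVP and allow 0.4 kcal/mol either way for the barrier at B3LYP-D3(BJ)/def2-TZVP: in the class itself that held for eight of ten or more of the steps. This step's own two misses: 1.9 kcal/mol with nothing added, 0.3 kcal/mol with the median added (14.8 kcal/mol against 14.5 kcal/mol); the second is within the allowance. This step is itself among the 357 steps counted.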